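`O=[N+]([O-])c1ccc([N+:8](=[CH2:1])[CH-:4]/[CH:3]=[CH:2]\[CH3:5])cc1`

Start at N8. In the reactant it carries a formal positive charge and three neighbours: an aryl ring with a nitro group opposite N8, the methylene carbon C1 joined by a double bond, and C4, a carbon with one hydrogen and a formal negative charge. From C4 the chain runs on to C3, and C3 is joined by a cis double bond to C2, with C4 and C5 on the same side. C5 closes the chain as a methyl group with three hydrogens, and one of these is H5.

The reaction as drawn is `O=[N+]([O-])c1ccc([N+:8](=[CH2:1])[CH-:4]/[CH:3]=[CH:2]\[CH3:5])cc1>>O=[N+]([O-])c1ccc([N:8]([CH3:1])/[CH:4]=[CH:3]\[CH:2]=[CH2:5])cc1`.

The step drawn here, read from left to right, is a [1,6] shift of hydrogen from a methyl group, cis to the dipole on the far carbon of the vinyl group, to the methylene end of a vinyl azomethine ylide, giving an N-methyl-1-aminodiene.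

Counting from C5 through C2, C3, C4 and N8 to C1 gives a chain of six atoms, and H5 passes from one end of this chain to the other. H5-C5 breaks and H5-C1 forms. In the same step N8-C1 drops to a single bond, C2-C3 drops to a single bond, C3-C4 rises to a double bond and C5-C2 rises to a double bond. C1 becomes the methyl group on N8, and C5 becomes the methylene end of the diene. The aryl ring and its nitro group are drawn alike on both sides.

The level is B3LYP-D3(BJ)/def2-SVP in the gas phase, the energies are given in electronic energy and a barrier is counted from the minimum at the reactant end of the path, unless something else is named. By bond order is meant the Wiberg bond order in the IAO basis, by charge the IAO charge. Along the path the bonds change in one stage.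

How far does H5 stand from C1 and from C5 in the stretch of interest? Once 1% of the stretch of the path in which the bonds change lies behind, the electronic energy at B3LYP-D3(BJ)/def2-SVP in the gas phase has come to 0.8 kcal/mol above the minimum at the reactant end of the path; H5-C1 measures 1.93 Å (bond order 0.11), H5-C5 measures 1.13 Å (0.84).

Where does the transition state lie? The transition state comes at 31% of the stretch of the path in which the bonds change.

How high is the barrier to it? The calculation finds a barrier of 2.0 kcal/mol above the minimum at the reactant end of the path, in electronic energy at B3LYP-D3(BJ)/def2-SVP in the gas phase. Beside it stands a barrier of 4.6 kcal/mol above the minimum at the reactant end of the path, in electronic energy at ωB97M-V/def2-TZVP//B3LYP-D3(BJ)/def2-SVP in the gas phase.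

How far have the bond changes come at this saddle point? Judged by how far the bond changes have come at the transition state, 26% on average (under 40% early, over 60% late), the transition state is early; the per cent of the stretch says where it lies on the way, which is another measure.

And how far does H5 stand from C1 and from C5 there? Once 31% of the stretch of the path in which the bonds change lies behind, the electronic energy at B3LYP-D3(BJ)/def2-SVP in the gas phase has come to 2.0 kcal/mol above the minimum at the reactant end of the path; H5-C1 measures 1.60 Å (bond order 0.29), H5-C5 measures 1.23 Å (0.65).

From the point at 31% of that stretch the energy has 31.4 kcal/mol yet to fall to the minimum at the product end of the path. The step as a whole has a reaction energy that comes to -29.4 kcal/mol between the minima at the two ends of the path, in electronic energy at B3LYP-D3(BJ)/def2-SVP in the gas phase.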